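Question: how far along its path does the saddle point of this step lie, how does that go with the reaction energy, and does this step go with its class?

The reactant `O=[C:3]1[CH2:4]/[C:2](=C/OC(F)(F)F)[O:9]1` holds a ring of four atoms: C3, C4, C2 and O9. C3 is a carbonyl carbon; it bears an oxygen outside the ring and is bonded to C4 and to the ring oxygen O9. C4 is a methylene carbon with two hydrogens, and it stands between C3 and C2. C2 bears no hydrogen; it is bonded to C4 and O9 and carries a double bond to a methine carbon outside the ring. That methine carbon bears the trifluoromethoxy group, joined through the group's oxygen. The trifluoromethoxy group therefore stands next to C2, one carbon away from it, and C4 carries hydrogen alone.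

The reaction as drawn is `O=[C:3]1[CH2:4]/[C:2](=C/OC(F)(F)F)[O:9]1>>O=[C:3]=[O:9].FC(F)(F)OC=[C:2]=[CH2:4]`.

As drawn, from left to right, this step is a loss of carbon dioxide from a 4-alkylidene beta-lactone to an allene.

Two molecules leave the ring: carbon dioxide, `O=[C:3]=[O:9]`, and the allene `[CH2:4]=[C:2]=COC(F)(F)F`. Two bonds break, C4-C3 and O9-C2. Nothing forms between atoms that were unbonded in the reactant. C4-C2, a single bond in the ring, rises to a double bond in the allene. C3-O9, also a single bond in the ring, rises to a double bond in carbon dioxide. Each of the four ring bonds is thus involved in the change. C3 keeps its carbonyl oxygen and gains double-bond character to O9, which makes it the central carbon of carbon dioxide. C2 becomes the central carbon of the allene, doubly bonded on one side to C4 and on the other to the methine carbon. C4 becomes the methylene end of the allene, with its two hydrogens in place. The double bond from C2 to the methine carbon stands on both sides of the arrow, and the trifluoromethoxy group passes into the allene unchanged on the methine end.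

At B3LYP-D3(BJ)/def2-SVP in the gas phase: electronic energies, counted from the minimum at the reactant end of the path; a bond's progress is the share made of its change in Wiberg bond order between the path's two ends.

The step has a barrier of 52.9 kcal/mol and a reaction energy of -6.2 kcal/mol.

The saddle point in numbers: C4-C3 1.89 Å (bond order 0.45) and O9-C2 2.03 Å (bond order 0.25).

There the two breaking bonds have come 63% of their way on the mean; in its class, 39 steps computed alike, the median is 61% and eight of ten lie between 60% and 63%: this step lies at the upper edge of that span, within a point of its end.

These steps split at their median reaction energy, -3.5 kcal/mol: the more downhill half has its saddle points at a median of 62%, the other half at 61%: within a point of each other: in this class the two halves do not part; this step is of the more downhill half.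

The 159 classes computed alike, cut in three by their median reaction energies: in the most downhill third (-108.0 kcal/mol to -34.6 kcal/mol) the classes' saddle points lie at a median of 26%, in the middle third at 39%, in the third at the uphill end (-9.5 kcal/mol to +38.3 kcal/mol) at 51%; this step's class, at -3.5 kcal/mol, is of the last third; for related steps textbooks know this direction, the more downhill the earlier the saddle point, as the Hammond postulate.

Of every 100 steps of this step's class 0 have the bond in C4-C3's place further along at the saddle point, 97 the one in O9-C2's place, and in 3 the two are level or no call can be made; in this step O9-C2 is the further along.

Eight of ten or more of the steps of this step's class keep within 2 points of its median; allow for as much on a next step of the class.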